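`C[C:5](C)=[CH:1]O[C:2](=O)[NH2:8]`

What separates the two calculated barriers of this step, and what allowance does that leave for a next step of its class? Two methyl groups sit on C5, one carbon of a carbon-carbon double bond; C1, the other carbon of that bond, bears one hydrogen and an oxygen; that oxygen links C1 to C2, the carbonyl carbon of a carbamate group, and C2 also holds the amino group with its nitrogen N8: `C[C:5](C)=[CH:1]O[C:2](=O)[NH2:8]>>C[C:5](C)([CH:1]1O[C:2]1=O)[NH2:8]`. The class of this step gathers steps that start from one molecule, drawn from two public data sets and recomputed alike, in each of which, as here, a carbon-carbon bond forms, a carbon-nitrogen bond forms, a carbon-nitrogen bond breaks and a carbon-carbon double bond becomes a single bond. For the class it counts which bonds change and which of them share an atom, nothing else in the molecule; no member has more than 10 non-hydrogen atoms. The reactant `C[C:5](C)=[CH:1]O[C:2]([NH2:8])=O` is an open-chain enol carbamate and holds no ring. In this step N8 passes from C2 to C5: C2-N8 breaks and C5-N8 forms. C2-C1 forms in the same step, and C5-C1 drops to a single bond. The product `C[C:5](C)([NH2:8])[CH:1]1O[C:2]1=O` has a new three-membered ring made of C1, C2 and the oxygen, with the carbonyl group at C2. C1 now bears C2, C5, the ring oxygen and its hydrogen, C2 bears no nitrogen, and C5 bears the amino group beside its two methyl groups and C1. Geometries from B3LYP-D3(BJ)/def2-SVP; on them electronic energies in the gas phase, barriers from the minimum at the reactant end of the path. At M06-2X/def2-TZVP this step's barrier is 85.5 kcal/mol, at ωB97M-V/def2-TZVP 83.7 kcal/mol: a move by -1.8 kcal/mol. Of its class 182 steps are computed alike: for them that move has a median of -1.1 kcal/mol, and eight of ten lie between -2.2 kcal/mol and -0.2 kcal/mol: this step lies inside that span. Take the barrier at M06-2X/def2-TZVP of a next step computed alike and add the median of its class; the barrier at ωB97M-V/def2-TZVP should lie within 1.1 kcal/mol of that: the sum lay that near in eight of ten or more of the steps counted. Left as it stands, this step's 85.5 kcal/mol at M06-2X/def2-TZVP lies 1.8 kcal/mol from its barrier at ωB97M-V/def2-TZVP; the sum with the median, 84.4 kcal/mol, is 0.7 kcal/mol off, within the allowance. The 182 steps counted include this step.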